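A: Here is the molecule: `C(N1[C@@H](CCC1)C(Nc1scc(n1)-c1ccccc1)=O)(=O)[C@H]([NH:1][C:5](=[O:4])[N:2]1[CH2:3]COC[CH2:6]1)C`. From the phenyl end, a phenyl ring sits on a thiazole, whose ring carbon carries an amide nitrogen. That amide leads to a pyrrolidine ring, and the ring nitrogen bears a carbonyl joined to a carbon with a methyl group. That carbon holds N1, which carries a hydrogen and is bonded to the urea carbon C5, with O4 on C5 and the morpholine nitrogen N2 beside it. C3 and C6 are the ring carbons bonded to N2.

B: The bond that turns is C5-N2. What happens here is a rotation around the bond from carbon to nitrogen of a urea.

A: All our numbers share an origin. Energies and geometries are those of a neural network potential named OrbMol v2.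

B: The forecaster took N2 to share its lone pair with the carbonyl less fully than in a simple amide, because N1 fed the same acceptor. That competition, the forecaster reasoned, put the barrier below an amide's, and crowding between the ring methylenes and N1 took a little more off by twisting the start. At the saddle point the forecaster pictured the ring standing roughly perpendicular to the urea plane, with N2 pyramidalized and its lone pair out of conjugation, while N1 donated harder into the carbonyl and paid back part of the loss. The gas phase, the forecaster noted, offered no polar stabilization of the more dipolar start. The forecaster had the bond stretch toward a single bond between a nitrogen and a trigonal carbon. The rotation only swapped equivalent methylenes of a symmetric ring, leaving just small contacts with the distant chiral chain, and the forecaster therefore saw the end almost level with the start, perhaps a touch above it.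

A: What did the calculation find for the energy?

B: The zero is the first minimum, in gas-phase electronic energy. The calculation finds a 7.4 kcal/mol barrier. The barrier is that of one starting conformer. The guess for the barrier, 11.0 kcal/mol, was 3.6 kcal/mol too high. The saddle point also sits at 8.8 kcal/mol for the reverse step. Counted from the start, the final form is 1.4 kcal/mol lower. For the end minus the start the forecast came to 0.2 kcal/mol, 1.6 kcal/mol too high.

A: Where do the ring methylenes go?

B: C3 and C6 trade places: C3 is on the side of O4 in the form it leaves, C6 in the form it reaches. The dihedral angle O4-C5-N2-C6 moves from about 155° through 58° at the saddle point to about -15°. The torsion angle O4-C5-N2-C3 reads -63° in the transition state, against about 0° in the form it leaves and about -170° in the form it reaches. At the saddle point C3 and C6 straddle the carbonyl plane and lean toward O4.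

A: And at nitrogen?

B: At the saddle point the sum of the three bond angles at N2 comes to about 330°; it is 355° in the form it leaves and 355° in the form it reaches. Just one of the two ways over the top was followed.

A: What stands behind the energies?

B: The potential was built to copy ωB97M-V with def2-TZVPD.

A: What do the bonds at C5 do?

B: C5-N1 goes from 1.39 Å through 1.35 Å at the saddle to 1.39 Å. C5-O4 goes from 1.22 Å in the form it leaves to 1.22 Å at the transition state and to 1.23 Å in the form it reaches. C5-N2 moves from 1.36 Å through 1.43 Å in the transition structure to 1.37 Å. On the axis at the saddle point the forecaster named 1.45 Å, which is 0.02 Å too long.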